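How do these two molecules join into one ring?

Start with the bonds that have to be made, which you can read off the drawn reaction `Brc1ccc([C:3]#[N+:5][CH2-:2])cc1.CCC[C:9]#[N:4]>>CCC[C:9]1=[N:4][CH2:2][N:5]=[C:3]1c1ccc(Br)cc1`: C3-C9 is one new bond and C2-N4 is the other. Take one partner on its own, `Brc1ccc([C:3]#[N+:5][CH2-:2])cc1`. C3 carries the bromophenyl ring and is joined to N5, and N5 is joined to the methylene end C2. N5 has a formal positive charge and C2 a formal negative one. Now the other partner, `CCC[C:9]#[N:4]`: C9 carries the propyl chain and is joined to N4 by a triple bond. In `CCC[C:9]1=[N:4][CH2:2][N:5]=[C:3]1c1ccc(Br)cc1` the same atoms stand around a ring, in the order C9, N4, C2, N5, C3 and back to C9. That drawn ring has five members and two substituents, the propyl chain and the bromophenyl ring. C2 now stands between N4 and N5, C3 and C9 are neighbours, and C9-N4 and C3-N5, both triple bonds before, are drawn as double bonds. No formal charge is left in the drawing.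

As drawn, from left to right, this step is a 1,3-dipolar cycloaddition of a nitrile ylide to a cyano group.

Let us walk along the path from the reactant end and ask our questions as we reach them. Two conventions come ahead of any number. The setting, unless another is named: electronic energy, B3LYP-D3(BJ)/def2-SVP, the gas phase, with a barrier measured from the complex of the two partners. Also, by bond order is meant the Wiberg bond order in the IAO basis.

Look at the pairs C3 with C9 and C2 with N4: 1% of the way along the stretch of the path in which the bonds change, the electronic energy at B3LYP-D3(BJ)/def2-SVP in the gas phase lies 8.6 kcal/mol above the complex of the two partners; C3-C9 measures 2.64 Å (bond order 0.07), C2-N4 measures 2.78 Å (0.04).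

Where does the transition state lie along this stretch? 40% of the stretch of the path in which the bonds change lies before the transition state. How high is that saddle point? The calculation finds a barrier that comes to 14.1 kcal/mol above the complex of the two partners, in electronic energy at B3LYP-D3(BJ)/def2-SVP in the gas phase. Beside it stands a barrier that comes to 15.5 kcal/mol above the complex of the two partners, in electronic energy at ωB97M-V/def2-TZVP//B3LYP-D3(BJ)/def2-SVP in the gas phase. How far have the two forming bonds come at the transition state? At the transition state the two forming bonds stand, on average, at 25% of their change in bond order; under 40% counts as early and over 60% as late, so it is early; the per cent of the stretch measures something else, the place on the way. The path has a single stage.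

Do C3-C9 and C2-N4 change together, or one after the other? Along the path C3-C9 and C2-N4 change together. As for each bond on its own, C3-C9 is half changed at 58% of the stretch of the path in which the bonds change, and C2-N4 is half changed at 59% of that stretch.

Go back to the same pairs, C3 with C9 and C2 with N4: 51% of the way along the stretch of the path in which the bonds change, the electronic energy at B3LYP-D3(BJ)/def2-SVP in the gas phase lies 12.3 kcal/mol above the complex of the two partners; C3-C9 measures 2.16 Å (bond order 0.42), C2-N4 measures 2.16 Å (0.38). The point at 51% of that stretch is not the path's end: its energy stands 63.6 kcal/mol above the minimum at the product end of the path. In the calculation, the step as a whole has a reaction energy that comes to -51.3 kcal/mol between the minima at the two ends of the path, in electronic energy at B3LYP-D3(BJ)/def2-SVP in the gas phase.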